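How close can somebody come to the barrier and the transition state of this step with nothing but the structures to go on?

Let us take it slowly and begin with what the forecaster could see, and what not. It saw the two structures on each side, the bonds that change, the level, the medium and what was asked. It saw no number of the calculation, neither a length nor an energy. Here is what lay in front of it: `COC[CH:8]=[CH2:3].Fc1c(F)c(F)c([C:6](=[O:2])[O:7][OH:5])c(F)c1F>>COC[C@H:8]1[CH2:3][O:5]1.Fc1c(F)c(F)c([C:6]([OH:2])=[O:7])c(F)c1F`. The step drawn here, read from left to right, is an epoxidation of an alkene by a peracid (the Prilezhaev reaction). Partner A is `[CH2:3]=[CH:8]COC`, which bears C3 and C8, and partner B is `[O:2]=[C:6]([O:7][OH:5])c1c(F)c(F)c(F)c(F)c1F`, which bears O2, H5, O5, C6 and O7.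

Read the drawing atom by atom. On the left O5 carries H5 and is bonded to O7, and O7 is bonded to C6, which also carries the double-bonded O2. C3 and C8 share a double bond, with C3 as the methylene end and a methoxymethyl group on C8. On the right O5 is bonded to both C3 and C8, and the former H5 sits on O2. So C3-O5, C8-O5 and H5-O2 form, while O5-H5 and O5-O7 break. In the drawing C3-C8 drops to a single bond, C6-O2 drops to a single bond and O7-C6 rises to a double bond. The drawn product holds a three-membered ring of two carbons and one oxygen.

Now follow the reasoning from there. The forecaster reasoned that the five fluorines should pull electron density out of the carboxyl group and make the transferred oxygen more electrophilic. It expected a barrier lower than that of a plain aromatic peracid. The forecaster reasoned that the oxygen of the methoxymethyl group should leave the double bond a little poorer in electrons than in a simple alkyl alkene. From these two effects the forecaster inferred one figure for the barrier above the complex of the two partners. The forecaster pictured an asymmetric attack and expected O5 to stand nearer to the exposed end C3 than to C8. It expected the proton to lag, with H5 still essentially on O5. The forecaster reasoned that a weak peroxide bond would be lost while stronger bonds would be made. It concluded that the transition state should resemble the reactants and be early.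

Turn now to the calculation, and to the saddle point it locates, with a single imaginary frequency of 406i cm-1. Take the methylene end to begin with. The optimised structure has C3-O5 measuring 2.06 Å at the transition state; the forecast of 2.02 Å for C3-O5 is 0.04 Å shorter than the calculated value and counts as a hit. C8-O5 at the transition state, 2.14 Å, is longer than C3-O5, 2.06 Å. For the bond that breaks at O7, the path offers O5-O7 measuring 1.43 Å at the reactant end of the path and O5-O7 measuring 1.82 Å at the transition state.

Look next at the hydrogen. The path starts from O5-H5 measuring 0.99 Å at the reactant end of the path. At the saddle point the optimised structure has O5-H5 measuring 1.00 Å at the transition state; the forecast of 1.04 Å for O5-H5 is 0.04 Å longer than the calculated value and counts as a hit. O5-H5 at the transition state, 1.00 Å, is shorter than H5-O2, 1.70 Å.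

Lengths alone give only part of the answer, so bring in bond orders and charges. By bond order is meant the Wiberg bond order in the IAO basis, by charge the IAO charge, at B3LYP-D3(BJ)/def2-SVP. The alkene link carries a bond order of 1.55 for C3-C8 at the transition state, and the carboxyl group shows a bond order of 1.31 for O7-C6 and a bond order of 1.61 for C6-O2. C3-O5 has covered 34% of the way to its product bond order, and C8-O5 has covered 28% of the way to its product bond order. O5-O7 has covered 46% of the way to its product bond order. H5-O2 has covered 11% of the way to its product bond order, and O5-H5 has covered 6% of the way to its product bond order. The several forming and breaking bonds have made 25% of their change in bond order on average. The blind forecast that the transition state would be early holds: the saddle point is early. Along the path the bonds change in one stage, and along the path H5-O2 and O5-H5 change together.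

What about the motion across the saddle point? Of the stretching of the several forming and breaking bonds in the imaginary mode, O5-O7 makes up 32%, and of the stretching of the several forming and breaking bonds in the imaginary mode, O5-H5 makes up 0%.

Charge comes next. Partner A has given up 0.33 e of charge at the transition state, and partner B has taken up 0.33 e of charge at the transition state. At O7 the path runs from O7 with a charge of -0.15 e at the reactant end of the path to O7 with a charge of -0.32 e at the transition state. The orbitals of the two partners stand beside this: the gap from the HOMO of partner A to the LUMO of partner B at B3LYP-D3(BJ)/def2-SVP, 4.7 eV, is smaller than the gap from the HOMO of partner B to the LUMO of partner A at B3LYP-D3(BJ)/def2-SVP, 7.7 eV.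

Energies remain, and they need a convention. Unless something else is named, an energy here is an electronic energy at ωB97M-V/def2-TZVP on geometries from B3LYP-D3(BJ)/def2-SVP in the gas phase, and a barrier is counted from the complex of the two partners. The step as a whole comes with a reaction energy of -59.1 kcal/mol in electronic energy between the minima at the two ends of the path at ωB97M-V/def2-TZVP//B3LYP-D3(BJ)/def2-SVP in the gas phase. Then the cost of reaching the saddle point can be split between the partners. The electronic distortion energy of partner B at B3LYP-D3(BJ)/def2-SVP in the gas phase, 24.8 kcal/mol, is larger than that of partner A, 2.7 kcal/mol. The 2.7 kcal/mol of electronic energy to distort partner A, the 24.8 kcal/mol of electronic energy to distort partner B and the electronic interaction energy of -18.5 kcal/mol between them add up to the barrier of 9.0 kcal/mol in electronic energy above the separated molecules at B3LYP-D3(BJ)/def2-SVP in the gas phase.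

That leaves the height itself, and the calculation arrives at a barrier of 24.4 kcal/mol in electronic energy above the complex of the two partners at ωB97M-V/def2-TZVP//B3LYP-D3(BJ)/def2-SVP in the gas phase; the blind forecast of 14.0 kcal/mol for the barrier in electronic energy above the complex of the two partners at ωB97M-V/def2-TZVP//B3LYP-D3(BJ)/def2-SVP in the gas phase lies 10.4 kcal/mol under the calculated value.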